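I begin with the frontier orbitals of the two molecules in this step: `Fc1c(F)c(F)c(C[C:4]#[CH:6])c(F)c1F.C[B:3](Cl)[Cl:9]>>C[B:3](Cl)/[CH:6]=[C:4](/Cc1c(F)c(F)c(F)c(F)c1F)[Cl:9]`. Partner A is `[CH:6]#[C:4]Cc1c(F)c(F)c(F)c(F)c1F`, which bears C4 and C6, and partner B is `C[B:3](Cl)[Cl:9]`, which bears B3 and Cl9. I fix my frame now: the setting, unless another is named: electronic energy, ωB97M-V/def2-TZVP//B3LYP-D3(BJ)/def2-SVP, the gas phase, with a barrier measured from the separated molecules. I start from the HOMO of partner A at -7.3 eV at B3LYP-D3(BJ)/def2-SVP and the HOMO of partner B at -8.4 eV at B3LYP-D3(BJ)/def2-SVP. Facing them stand the LUMO of partner A at -1.1 eV at B3LYP-D3(BJ)/def2-SVP and the LUMO of partner B at -1.1 eV at B3LYP-D3(BJ)/def2-SVP. Which way do electrons go across the pair? The gap from the HOMO of partner A to the LUMO of partner B at B3LYP-D3(BJ)/def2-SVP, 6.2 eV, is smaller than the gap from the HOMO of partner B to the LUMO of partner A at B3LYP-D3(BJ)/def2-SVP, 7.3 eV. I still want the charge that actually crosses at the saddle point.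

Now the drawing. As drawn, from left to right, this step is a haloboration of an alkyne, boron and the halogen adding to one side over four centres. C6 is the terminal alkyne carbon and carries a hydrogen. C4 is the inner alkyne carbon and carries a methylene group, and that methylene links to a benzene ring bearing five fluorines. B3 carries a methyl group and two chlorines, and Cl9 is one of those chlorines. C6-B3 forms. C4-Cl9 forms. B3-Cl9 breaks. So two bonds form and one breaks. C6-C4 is drawn triple on the left and double on the right. Do the three changes keep pace at the transition state? Which new bond has come further? How much charge has crossed?

Before I count progress, I need one definition: by bond order is meant the Wiberg bond order in the IAO basis, by charge the IAO charge, at B3LYP-D3(BJ)/def2-SVP. I settle the charge question straight away: partner A has given up 0.34 e of charge at the transition state.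

Now I go to the saddle point itself. It carries a single imaginary frequency of 282i cm-1. The optimised structure has lengths of 1.69 Å for C6-B3 and 2.48 Å for C4-Cl9 and 1.98 Å for B3-Cl9 at the transition state. I want the ends of the path as a scale. Against that geometry I set C6-B3 measuring 1.55 Å at the product end of the path and C4-Cl9 measuring 1.75 Å. I also note B3-Cl9 measuring 1.77 Å at the reactant end of the path.

How far has each bond come? C6-B3 has made 64% of its change in bond order at the transition state. C4-Cl9 has made 21% of its change in bond order. B3-Cl9 has made 38% of its change in bond order. I line up the new bond to boron against the other two: at the transition state, C4-Cl9 is less advanced than C6-B3, and at the transition state, C6-B3 is further along than B3-Cl9. Where does this point lie between the two ends? The three forming and breaking bonds have made 41% of their change in bond order on average at the transition state, and this is a central transition state.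

Only now do I ask for the height. The climb comes out as a barrier of 14.5 kcal/mol above the separated molecules, in electronic energy at ωB97M-V/def2-TZVP//B3LYP-D3(BJ)/def2-SVP in the gas phase. What does each partner pay on the way up? The electronic distortion energy of partner A at B3LYP-D3(BJ)/def2-SVP in the gas phase, 16.7 kcal/mol, is smaller than that of partner B, 28.4 kcal/mol. The 16.7 kcal/mol of electronic energy to distort partner A, the 28.4 kcal/mol of electronic energy to distort partner B and the electronic interaction energy of -34.7 kcal/mol between them add up to the barrier of 10.4 kcal/mol in electronic energy above the separated molecules at B3LYP-D3(BJ)/def2-SVP in the gas phase. Where does the step end? It ends with a reaction energy that comes to -18.6 kcal/mol between the separate, relaxed molecules of the two sides, in electronic energy at ωB97M-V/def2-TZVP//B3LYP-D3(BJ)/def2-SVP in the gas phase.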